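`CC[C@@:8]1(C2OCCO2)[CH2:1][C:5](=O)[O:2]1>>CC[C:8](C1OCCO1)=[CH2:1].O=[C:5]=[O:2]`

`CC[C@@:8]1(C2CC2)[CH2:1][C:5](=O)[O:2]1>>CC[C:8](C1CC1)=[CH2:1].O=[C:5]=[O:2]`

Read from left to right, both reactions drawn here are of one class: each is a loss of carbon dioxide from a beta-lactone ([2+2] cycloreversion to an alkene).

The two structures differ at one position: C8 carries a 1,3-dioxolan-2-yl group in the 1,3-dioxolan-2-yl member and a cyclopropyl group in the cyclopropyl member. The rest of the drawing is common to both. Each molecule holds a four-membered lactone ring. In that ring C8 is joined to O2 and to the methylene carbon C1, C1 is joined to the carbonyl carbon C5, and C5 is joined to O2. An ethyl group completes the substitution of C8. The 1,3-dioxolan-2-yl group is a five-membered ring with two oxygen atoms, attached through the carbon between them; the cyclopropyl group is a three-membered carbon ring. Two bonds break in each reaction, C1-C5 and C8-O2. C1-C8 rises to a double bond, and O2-C5 rises to a double bond. The changed group stands directly on C8, a reacting atom that loses its bond to O2. The products are carbon dioxide, made up of C5, O2 and the carbonyl oxygen, and an alkene with a methylene end at C1 and with the ethyl group and the changed group on C8.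

The two barriers have the same kind of zero: the reactant at its lowest located minimum; the numbers compared are electronic energies at B3LYP-D3(BJ)/def2-SVP; a gap is called only where it is larger than 1.0 kcal/mol; the energies in both media rest on the geometries optimised in the gas phase.

The barriers in the gas phase are 35.1 kcal/mol for the 1,3-dioxolan-2-yl member and 31.4 kcal/mol for the cyclopropyl member, a gap of 3.7 kcal/mol with the cyclopropyl member as the lower.

The 1,3-dioxolan-2-yl member comes to a barrier of 33.9 kcal/mol in a conductor-like polarizable continuum model of toluene, the cyclopropyl member to one of 27.4 kcal/mol; between the two lies a gap of 6.5 kcal/mol, the cyclopropyl member being the lower.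

From the gas phase to the conductor-like model of toluene the 1,3-dioxolan-2-yl member's barrier moves by -1.2 kcal/mol and the cyclopropyl member's by -4.0 kcal/mol; the cyclopropyl member's barrier less the 1,3-dioxolan-2-yl member's makes a gap of -3.7 kcal/mol before the change and of -6.5 kcal/mol after, a move of 2.8 kcal/mol.

Across 196 counted pairs of 106 reactions in this class, a barrier's move has a median size of 2.2 kcal/mol, a gap's move one of 0.8 kcal/mol, and eight of ten gaps move by no more than 1.6 kcal/mol; of the 151 pairs whose gap is called in the gas phase, the order in the conductor-like model of toluene is the same in 145, the reverse in none and too close to call in 6; this pair is among those counted.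

Where a further pair of the class comes in, carry the gap over from the gas phase to the conductor-like model of toluene unchanged and allow 1.6 kcal/mol, which covers eight cases of ten; a single barrier is another matter: its median move, 2.2 kcal/mol, is at least twice the gap's, 0.8 kcal/mol; these numbers are on the change of medium alone, not on how true the continuum model is.

Here the gap moves by 2.8 kcal/mol, which is beyond the allowance of 1.6 kcal/mol; the order of the two holds, with the cyclopropyl member the lower in the gas phase as in the conductor-like model of toluene.

How often such an estimate holds was counted on some computed cases of the class; for further cases it may hold less often.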